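`FC(F)(F)[N+:2]([BH3-:5])=[CH2:9]`

Question: how does the group on N2 alter the barrier and the transition state of the step below, when a trifluoromethyl group stands there in place of a 4-methoxyphenyl group?

In `FC(F)(F)[N+:2]([BH3-:5])=[CH2:9]>>FC(F)(F)[N:2]([BH2:5])[CH3:9]`, the trifluoromethyl member, H5-C9 has to form and B5-H5 has to break; the 4-methoxyphenyl member, `COc1ccc([N+:2]([BH3-:5])=[CH2:9])cc1>>COc1ccc([N:2]([BH2:5])[CH3:9])cc1`, makes and breaks the same two bonds. Both reactants are drawn with a boron carrying three hydrogens on a positively charged nitrogen, and with C9 double-bonded to that nitrogen. H5 moves from B5 to C9, B5 keeps two hydrogens, C9 becomes a methyl carbon, and C9-N2 drops to a single bond. The group that varies stands on N2, and N2 is bonded to both B5 and C9, the two atoms that lose and gain a bond to H5. The change thus sits next to both reacting atoms, and no atom of the group gains or loses a bond as drawn.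

Two things are open. What barrier does each member have? And what do H5 and its two partners look like at each transition state?

On the energies, barriers are counted from the reactant at its lowest located minimum; unless something else is named they are given in electronic energy, in the gas phase, at ωB97M-V/def2-TZVP//B3LYP-D3(BJ)/def2-SVP. Turning to the group on N2, from the 4-methoxyphenyl member to the trifluoromethyl member the barrier in electronic energy above the reactant at its lowest located minimum at ωB97M-V/def2-TZVP//B3LYP-D3(BJ)/def2-SVP in the gas phase goes down by 6.9 kcal/mol, from 27.5 kcal/mol to 20.6 kcal/mol.

For the transition states, bond orders are Wiberg bond orders in the IAO basis and charges are IAO charges, at B3LYP-D3(BJ)/def2-SVP. In the calculation, the transition state is early in both members. How far have H5-C9 and B5-H5 come? B5-H5 and H5-C9 are about equally far along at the transition state of the trifluoromethyl member. Setting the two members side by side, the mean share of their change in bond order that the two forming and breaking bonds have made at the transition state of the 4-methoxyphenyl member, 14%, is larger than that at the transition state of the trifluoromethyl member, 8%.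

The next atom to ask about is C9, the one that receives H5 and is bonded to N2. There, the charge on C9 at the transition state of the trifluoromethyl member, 0.03 e, is more positive than that at the transition state of the 4-methoxyphenyl member, 0.00 e. H5 itself carries a charge of 0.01 e on H5 at the transition state of the 4-methoxyphenyl member, beside a charge of -0.01 e on H5 at the transition state of the trifluoromethyl member. The two members are about the same in the charge on B5 and the synchronicity, all at the transition state.

Where does the step end? The reaction energy in electronic energy between the separate, relaxed molecules of the two sides at ωB97M-V/def2-TZVP//B3LYP-D3(BJ)/def2-SVP in the gas phase for the 4-methoxyphenyl member, -31.0 kcal/mol, is higher than that for the trifluoromethyl member, -41.7 kcal/mol.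

Last comes the barrier at the other level of the calculation: the barrier in electronic energy above the reactant at its lowest located minimum at B3LYP-D3(BJ)/def2-SVP in the gas phase for the trifluoromethyl member, 21.5 kcal/mol, is lower than that for the 4-methoxyphenyl member, 28.0 kcal/mol.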